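`CO[C:3]1=[CH:5][C:8](=O)[C@H:4]1C>>CO/[C:3]([CH:5]=[C:8]=O)=[CH:4]\C`

`C[C@@H:4]1[C:8](=O)[CH:5]=[C:3]1c1ccccc1Cl>>C/[CH:4]=[C:3](\c1ccccc1Cl)[CH:5]=[C:8]=O`

The pair shown is made of two reactions of a single class: from left to right as drawn, an electrocyclic ring opening of a cyclobutenone to a vinylketene each time.

The single change between the two structures is the group on C3: a methoxy group, bound through its oxygen, in the methoxy member, and a 2-chlorophenyl ring in the 2-chlorophenyl member. The left-hand side of each reaction is a cyclobutenone, a four-membered carbon ring holding a ketone and one carbon-carbon double bond. Round that ring, C3 is double-bonded to C5, C5 is joined to the carbonyl carbon C8, C8 is joined to C4, which carries a methyl group, and C4 closes back onto C3. The right-hand side is an open-chain vinylketene, with the carbon chain C4, C3, C5, C8 ending in the oxygen on C8. C8-C4 breaks, so the ring is gone. C3-C4 rises to a double bond, C8-C5 rises to a double bond, and C5-C3 drops to a single bond. On both sides of the reaction the changed group is attached to C3, an end of C3-C4 and of C5-C3. It stands next to C4, an end of the broken bond. The chlorine of the 2-chlorophenyl member stands further off, on the ring carbon next to the one bonded to C3.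

A reaction energy is, for both members, the difference between the reactant and the product, each at its lowest located minimum, left-hand side subtracted from right-hand side; what is compared throughout is the electronic reaction energy in the gas phase; reactants and products keep the structures optimised at B3LYP-D3(BJ)/def2-SVP, at whichever level their energy is computed; which member has the lower, that is the more negative, reaction energy is said only for differences above 1.0 kcal/mol.

At B3LYP-D3(BJ)/def2-SVP, 5.1 kcal/mol is computed as the reaction energy of the methoxy member, -0.1 kcal/mol as that of the 2-chlorophenyl member; the 2-chlorophenyl member's reaction energy is the lower of the two, by 5.2 kcal/mol.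

At B3LYP-D3(BJ)/def2-TZVP the reaction energy of the methoxy member is 3.3 kcal/mol and that of the 2-chlorophenyl member -2.7 kcal/mol; the 2-chlorophenyl member's reaction energy is the lower of the two, by 6.0 kcal/mol.

The 2-chlorophenyl member's reaction energy less the methoxy member's equals the energy of an exchange on paper, in which the 2-chlorophenyl member's reaction runs forwards and the methoxy member's backwards.

Putting B3LYP-D3(BJ)/def2-TZVP in place of B3LYP-D3(BJ)/def2-SVP shifts the methoxy member's reaction energy by -1.8 kcal/mol and the 2-chlorophenyl member's by -2.6 kcal/mol; the difference reads -5.2 kcal/mol at B3LYP-D3(BJ)/def2-SVP and -6.0 kcal/mol at B3LYP-D3(BJ)/def2-TZVP and so changes by 0.8 kcal/mol.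

Within the class (350 counted pairs from 307 reactions), a reaction energy shifts by 1.9 kcal/mol in the median, a difference by 0.7 kcal/mol (sizes only); eight in ten differences change by 1.4 kcal/mol at most; a lower member is named at B3LYP-D3(BJ)/def2-SVP in 259 pairs; at B3LYP-D3(BJ)/def2-TZVP that member stays lower in 220, gives way in none, and the call is too close in 39; that count includes this pair.

If the pair is a new one of this class, estimate the difference at B3LYP-D3(BJ)/def2-TZVP by the one at B3LYP-D3(BJ)/def2-SVP; eight times out of ten the two lie within 1.4 kcal/mol; in 220 of the 259 ranked pairs the lower member stays the same; the 0.7 kcal/mol of a difference compares with 1.9 kcal/mol for a reaction energy on its own: at least double; what is measured is the change of level, not the error of either level.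

This pair's own difference changes by 0.8 kcal/mol between the two settings, within the rule's 1.4 kcal/mol; the 2-chlorophenyl member stays the lower member, at B3LYP-D3(BJ)/def2-SVP and at B3LYP-D3(BJ)/def2-TZVP.

How often such an estimate holds was counted on some computed cases of the class; for further cases it may hold less often.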